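The first thought on seeing the structures concerns one ring carbon, which bears only hydrogen, in `O=c1cc(ccn1CC)-[c:5]1[cH:3][c:1](c(nc1)N)O[C@@H](c1c(Cl)ccc(c1Cl)F)C.[CH3:4]>>O([C@H](C)c1c(Cl)c(ccc1Cl)F)[C:1]1=C(N=C[C:5]([C@H:3]1[CH3:4])c1ccn(CC)c(c1)=O)N`. The change drawn is an attack of a small carbon radical on a carbon of a six-membered aromatic ring. The ring that reacts is six-membered and holds one nitrogen atom. C3 lies between C1, which bears the alkoxy oxygen, and C5, which bears the pyridone ring. In the drawn product C3 carries the methyl group beside its hydrogen, and C5 carries the unpaired electron. C3-C4 is the new bond, and C5-C3 and C1-C3 each drop to a single bond.

The forecaster pictured an adduct radical with the unpaired electron spread over C5, the ring nitrogen and C1. The forecaster judged the methyl radical small, reactive and nearly neutral in polarity, and it expected an electronic barrier below that of plain benzene. It reasoned that C3 should be open to attack because it carries only hydrogen, while the flanking alkoxy oxygen and pyridone ring should add a small penalty. The pyridone should conjugate with C5 once that carbon takes on radical character, and the alkoxy and amino groups should also stabilise the adduct radical, though the forecaster was probably mistaken about the amino group, which sits meta to C3 on a carbon with little radical character. The electron-rich ring should suit the slightly nucleophilic methyl radical less well than an electron-poor one. Joining two molecules should carry an entropy cost, since the methyl radical would lose its translational and rotational freedom. Soft new modes at the saddle point should offset part of that cost. The forecaster reasoned that the electronic barrier and this cost would together set the free-energy barrier. The forecaster expected an exothermic step, and it reasoned that the transition state should be early, with the forming C3-C4 bond long.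

Barriers start from the separate molecules, in gas-phase free energy (Grimme's treatment of low modes, 298 K, 1 atm). The source of both geometries and energies is OrbMol v2 (a neural network potential). The computation yields a barrier that comes to 20.0 kcal/mol. The blind forecast of 15.0 kcal/mol for the barrier was 5.0 kcal/mol too low. The step as a whole comes with a reaction energy that comes to -1.1 kcal/mol between the isolated, relaxed molecules of the two sides. Of the two ring bonds at C3, one shows C5-C3 at 1.40 Å at the start of the path, then C5-C3 at 1.43 Å at the transition state and C5-C3 at 1.50 Å at the path's product end. The other shows C1-C3 at 1.37 Å at the reactant end of the path, then C1-C3 at 1.40 Å at the transition state and C1-C3 at 1.49 Å at the product end of the path. The new bond appears with C3-C4 at 1.55 Å at the product end, set against C3-C4 at 2.18 Å at the transition state. The forecast of 2.29 Å for C3-C4 came out 0.11 Å too long. The path began from a single initial conformer. The potential was built to copy ωB97M-V/def2-TZVPD. To agree with DFT on similar steps, the energy of the separated reactants was raised by four tenths of a kcal/mol.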